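Which bonds change in the step `COC(=O)[C:4]1=[CH:8][C@H:7]2[C@H](C(F)(F)C(F)(F)F)C[C@@H:6]1[O:3][C:5]2=O>>COC(=O)[C:4]1=[CH:6]C[C@@H](C(F)(F)C(F)(F)F)[CH:7]=[CH:8]1.O=[C:5]=[O:3]`, and what does its barrier carry to a next step?

As drawn, from left to right, this step is a retro-Diels-Alder loss of carbon dioxide from the bicyclic adduct of a 2-pyrone and an alkene.

C4 bears the methyl ester group and stands in a double bond to C8, which bears one hydrogen. C5 is the lactone carbonyl carbon: it bears the doubly bonded oxygen and is bonded to the ring oxygen O3 and to the bridgehead C7. The bridgehead C6 bears one hydrogen and is bonded to O3, to C4 and to a ring methylene group. The bridgehead C7 also bears one hydrogen, and its third ring neighbour is the carbon that carries the pentafluoroethyl group. That carbon is joined to the methylene group. Three bridges of two atoms each link C6 and C7: C4 with C8, O3 with C5, and the methylene group with the carbon bearing the pentafluoroethyl group. The bicycle holds three six-membered rings.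

Two bonds break: C7-C5 and C6-O3. O3-C5 rises to a double bond, and C5 departs with its two oxygens as carbon dioxide. C8-C4 drops to a single bond, C7-C8 rises to a double bond, and C4-C6 rises to a double bond. The carbon ring left behind has six members and holds a new diene running through C6, C4, C8 and C7: C4 bears the ester group at an inner position, and C6 and C7 are the two ends, each with one hydrogen.

Gas phase, electronic energies, barriers from the reactant at its lowest located minimum; the geometries come from B3LYP-D3(BJ)/def2-SVP. 32.7 kcal/mol at B3LYP-D3(BJ)/def2-SVP, 30.4 kcal/mol at B3LYP-D3(BJ)/def2-TZVP: this step's barrier moves by -2.3 kcal/mol between the two. For that change the class's median is -2.4 kcal/mol over 244 steps computed alike; eight of ten lie between -3.0 kcal/mol and -1.9 kcal/mol; this step lies inside that span. What carries over to a next step computed alike is the barrier at B3LYP-D3(BJ)/def2-SVP plus the class's median, with an allowance of 0.6 kcal/mol, as an estimate of the barrier at B3LYP-D3(BJ)/def2-TZVP: it held in eight of ten or more of these steps. If nothing is added, this step's barrier at B3LYP-D3(BJ)/def2-SVP is 2.3 kcal/mol off the one at B3LYP-D3(BJ)/def2-TZVP; the sum with the median, 30.3 kcal/mol, is 0.1 kcal/mol off, within the allowance. This step is one of the 244 steps counted. B3LYP-D3(BJ)/def2-TZVP puts this step's barrier too low: on the same geometries ωB97M-V/def2-TZVP gives 39.0 kcal/mol.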